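What happens to this molecule along the path of the step `C[C:1](/[N:8]=[N:5]\[C:9](N)=O)=[CH2:2]>>C[C:1](=[N+:8]=[N-:5])[CH2:2][C:9](N)=O`, and how high is the way over?

Let us take it from the drawing, one atom at a time. On the left, C1 carries a methyl group and stands in a double bond to C2, a methylene end. C1 is also bonded to N8, N8 stands in a double bond to N5, and N5 carries C9. C9 is the carbon of a carbamoyl group: it bears a carbonyl oxygen and an amino group. So the atoms run as a chain from C2 through C1, N8 and N5 to C9, with the methylene end at one end of the chain and the carbamoyl group at the other.

Now compare the right-hand side. C9 still bears its oxygen and its amino group, but its partner is now C2, a methylene between C1 and C9. C1 keeps its methyl group, and C1, N8 and N5 now form a diazo unit, with a formal plus charge on N8 and a formal minus charge on N5. Read as a list of changes: C9-C2 forms and C9-N5 breaks, C1-C2 drops to a single bond, and C1-N8 rises to a double bond. The carbamoyl group has moved from N5 to C2. At the transition state the reacting atoms form a ring of five atoms.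

What would one expect from the structures alone? The forecaster reasoned that a carbamoyl group should move fairly readily in a shift like this. It expected the carbonyl pi system to interact with both the departing atom and the arriving one. It also expected the amino group to stabilize the carbonyl carbon in the bridging geometry. The forecaster thought the tight framework would cost some conjugation, and it guessed one figure for the barrier from these opposing effects. The forecaster reasoned that the bond to nitrogen would be the weaker and more polarizable one. It expected C9-N5 to stretch earlier, with C9-C2 forming only as C9 swung across. The forecaster assumed that reactant and product would be of comparable stability. It expected a bridged transition state that would sit centrally between them. It pictured a single transition state with no intermediate anywhere on the path, so the path should run in one stage.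

Now we follow the path itself. Energies are given in electronic energy at B3LYP-D3(BJ)/def2-SVP in the gas phase, unless something else is named, and a barrier is counted from the minimum at the reactant end of the path. For the bonds, the charges are IAO charges and the bond orders are of Wiberg's kind, in the IAO basis. We measure position along the path by the stretch in which the bonds change, counted in percent. Keep your eye on C9 and its two partners, N5 and C2. 24% into the stretch of the path in which the bonds change, the electronic energy at B3LYP-D3(BJ)/def2-SVP in the gas phase stands at 23.4 kcal/mol above the minimum at the reactant end of the path; C9-C2 is 2.42 Å long (bond order 0.07), C9-N5 is 1.77 Å long (0.73).

Now turn to the highest point of the path. Where does the transition state lie? The transition state comes at 61% of the stretch of the path in which the bonds change. The blind forecast that the transition state would be central holds: judged by how far the bond changes have come, the transition state is central.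

How high is that point? The calculation arrives at a barrier in electronic energy above the minimum at the reactant end of the path at B3LYP-D3(BJ)/def2-SVP in the gas phase that comes to 41.2 kcal/mol. Next to it stands a barrier in electronic energy above the minimum at the reactant end of the path at ωB97M-V/def2-TZVP//B3LYP-D3(BJ)/def2-SVP in the gas phase that comes to 46.0 kcal/mol. The blind forecast of 36.0 kcal/mol for the barrier in electronic energy above the minimum at the reactant end of the path at B3LYP-D3(BJ)/def2-SVP in the gas phase was 5.2 kcal/mol too low.

Now the two bonds at C9. Do they change at one moment, or one after the other? For C9 and its two partners, C9-N5 is half changed at 53% of the stretch of the path in which the bonds change, and C9-C2 is half changed at 63% of that stretch. The blind forecast that C9-N5 would change before C9-C2 along the path has the numbers leaning its way: they put C9-N5 ahead, though not by enough on every measure for a firm call.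

How many stages does the path have? The forecast that the path would run in one stage holds: the path runs in one stage.

Now step past the transition state and look at C9, N5 and C2 once more. 73% into the stretch of the path in which the bonds change, the electronic energy at B3LYP-D3(BJ)/def2-SVP in the gas phase stands at 37.0 kcal/mol above the minimum at the reactant end of the path; C9-C2 is 1.94 Å long (bond order 0.64), C9-N5 is 2.21 Å long (0.21). At 73% of that stretch the path is not yet at its end: the energy there lies 53.8 kcal/mol above the minimum at the product end of the path. The step comes out with a reaction energy in electronic energy between the minima at the two ends of the path at B3LYP-D3(BJ)/def2-SVP in the gas phase that comes to -16.8 kcal/mol. At this level the step runs further downhill than the forecaster's guess of comparable stability implied.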